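One bond to make and three to break: in `O=[CH:6][CH2:3][C:5](=O)[CH3:7]>>O=[C:5]=[CH2:7].O=[C:6]=[CH2:3].[H][H]` you have to make H7-H6, and you have to break C7-H7, C5-C3 and C6-H6. A class means here the same pattern of bonds that form, break or change their order, between the same elements; its members are steps of two public data sets, computed anew.

What are you looking at? The reactant is a keto aldehyde, a chain of four carbons. Start at the aldehyde end: C6 carries a carbonyl oxygen and H6, and it is bonded to the methylene carbon C3. C3 carries two hydrogens and is bonded to C5, the ketone carbon. C5 carries the second carbonyl oxygen and is bonded to C7, a methyl carbon, and H7 is one of the three hydrogens on C7.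

Where does the chain come apart? At C5-C3, the bond between the ketone carbon and the methylene carbon, which leaves two fragments of two carbons each. And what becomes of the two named hydrogens? H6 and H7, taken from the two ends of the chain, form dihydrogen. C7-C5 rises to a double bond, and C3-C6 rises to a double bond. Each fragment is a ketene: C5 and C6 each bear a carbon-carbon double bond and a carbon-oxygen double bond and no hydrogen, while C7 and C3 are methylene ends. The two carbon-oxygen bonds are drawn double on both sides of the arrow. How many atoms make up the ring at the saddle point? The reacting atoms form a ring of six atoms there: H7, C7, C5, C3, C6 and H6.

Both barriers are electronic energies in the gas phase, counted from the minimum at the reactant end of the path, on geometries from B3LYP-D3(BJ)/def2-SVP. This step's barrier reads 97.6 kcal/mol at M06-2X/def2-TZVP and 98.5 kcal/mol at ωB97M-V/def2-TZVP, a move by +0.9 kcal/mol. For that change the class's median is +1.0 kcal/mol over 35 steps computed alike; eight of ten lie between -0.7 kcal/mol and +2.0 kcal/mol; this step lies inside that span. The barrier at M06-2X/def2-TZVP with the class's median added came within 1.7 kcal/mol of the barrier at ωB97M-V/def2-TZVP in eight of ten or more of these steps: allow for as much on a next step of the class. For this step the sum is 98.6 kcal/mol and the barrier at ωB97M-V/def2-TZVP 98.5 kcal/mol: 0.1 kcal/mol apart, within the allowance; without the median added the miss is 0.9 kcal/mol; this step is one of the 35 steps counted.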